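`[H]/N=C(/N)[CH:1]=[O:6].C=[C:2](C)[O:3]C`

Four atoms make up the ring in which the bonds change at the saddle point, C1, O6, C2 and O3, and the step as drawn is `[H]/N=C(/N)[CH:1]=[O:6].C=[C:2](C)[O:3]C>>[H]/N=C(/N)[CH:1]([O:6][C:2](=C)C)[O:3]C`. Read it the way you read any scheme. On the left, C1 is an aldehyde carbon, double-bonded to O6, and its neighbour carries two nitrogens. In the other molecule, C2 carries a methyl group, a methylene end and the oxygen O3 with its own methyl. On the right, O3 sits on C1 and O6 sits on C2, and the methylene end is still in place. The new bond O3-C1 forms, the new bond C2-O6 forms, C2-O3 breaks and C1-O6 drops to a single bond, all in the same step.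

The saddle point and the minima on both sides were optimised at B3LYP-D3(BJ)/def2-SVP in gas phase. Every other level is a single point on those geometries. Anyone planning around this step wants a barrier, and a barrier always belongs to a level. How high is it at the geometry's own level? What do the other two levels give for this saddle point? And how far does each stand from the first figure?

What follows is electronic energy at B3LYP-D3(BJ)/def2-SVP in the gas phase wherever nothing else is named, with each barrier counted from the separated molecules. For the step as drawn, the calculation finds a barrier in electronic energy above the separated molecules at B3LYP-D3(BJ)/def2-SVP in the gas phase that comes to 54.4 kcal/mol. As a single point on those geometries, the next level gives a barrier in electronic energy above the separated molecules at B3LYP/def2-SVP//B3LYP-D3(BJ)/def2-SVP in the gas phase that comes to 60.9 kcal/mol. The remaining level, with its own functional and basis set, comes in with a barrier in electronic energy above the separated molecules at M06-2X/def2-TZVP//B3LYP-D3(BJ)/def2-SVP in the gas phase that comes to 57.7 kcal/mol.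

Now the distance of each from the geometry's own level. Going from B3LYP-D3(BJ)/def2-SVP to B3LYP/def2-SVP//B3LYP-D3(BJ)/def2-SVP, in electronic energy in the gas phase, raises the barrier, counted from the separated molecules, by 6.5 kcal/mol. For the remaining level, going from B3LYP-D3(BJ)/def2-SVP to M06-2X/def2-TZVP//B3LYP-D3(BJ)/def2-SVP, in electronic energy in the gas phase, raises the barrier, counted from the separated molecules, by 3.3 kcal/mol.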